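Look at `[C@@H:8]([C:3]([N:2]1[CH2:4]CC[C@@H:1]1[c:7]1ncccc1)=[O:6])(O)[C@@H]([OH:5])C(NCc1sc(cc1)Cn1c(nc2c1cccc2)C)=O`, molecule A, and start at the methyl group on its benzimidazole. A methylene leads from a ring nitrogen to a thiophene, a second methylene leads on to a secondary amide, and two hydroxyl-bearing carbons follow: the first holds H5 on its oxygen, the second is C8. C8 carries the carbonyl carbon C3 with O6, and C3 is bonded to N2 of a five-membered ring, where C1 bears a pyridine through C7 and C4 is a methylene. Keep your eye on H5 and on the ring atoms flanking N2 as we go. All the figures here have one origin. OrbMol v2 (a neural network potential) yielded both energies and geometries. The side of O6 of molecule A is held by C1 in the first minimum and by C4 in the second minimum. C3-N2 of molecule A is 1.34 Å in the first minimum, 1.44 Å in the transition state and 1.37 Å in the second minimum. The contact H5···O6 of molecule A is 1.8 Å in the first minimum, 3.8 Å in the transition structure and 3.3 Å in the second minimum. At the saddle point the contact H5···N2 of molecule A comes to 2.0 Å; it is 3.6 Å in the first minimum and 2.2 Å in the second minimum. C8-C3 of molecule A turns as well on the way, and C1-C7 of molecule A turns as well on the way.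

Now take `O=C([C@@H]1[CH2:9][N:12]([CH2:13]CN1c1cc(c(Cl)cc1)Cl)[C:11](=[O:10])CBr)NCc1sccc1`, molecule B. From a thiophene, a methylene reaches a secondary amide whose carbonyl sits on a carbon of a six-membered ring. That ring holds a nitrogen bearing a dichlorophenyl group and, across from it, N12. N12 carries the carbonyl carbon C11 with O10 and a bromomethyl group, and its ring neighbours are C9, next to the amide-bearing carbon, and C13. C13 and C9 of molecule B trade places: C13 is on the side of O10 in the first minimum, C9 in the second minimum. C11-N12 of molecule B moves from 1.36 Å through 1.44 Å at the saddle point to 1.36 Å.

Last comes `c1(nn([c:19]([C:17](=[O:16])[N:15]2[CH2:18]COC[CH2:14]2)c1)C)-c1ccc(Cl)cc1`, molecule C. From the chlorine on a benzene ring, the walk crosses to a pyrazole with a methyl group on one nitrogen. Its carbon C19, beside that nitrogen, carries the carbonyl carbon C17 with O16, and here the carbonyl sits directly on an aromatic ring. C17 is bonded to N15 of a morpholine, and the ring neighbours of N15 are C14 and C18. C14 and C18 of molecule C trade places: C14 is on the side of O16 in the first minimum, C18 in the second minimum. C17-N15 of molecule C is 1.36 Å in the first minimum, 1.44 Å at the saddle and 1.36 Å in the second minimum. C19-C17 of molecule C turns as well on the way.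

Each shows a rotation around the carbon-nitrogen bond in a tertiary amide. How do their barriers rank? The scale is gas-phase electronic energy, from the starting form. The calculation places a saddle point 11.5 kcal/mol above the start for molecule C and gives a climb of 17.8 kcal/mol to the saddle point for molecule B. The last entry is a 22.9 kcal/mol barrier for molecule A. One starting conformer of each molecule was followed. Counted from the start, the final form of molecule A is 9.3 kcal/mol higher. The barriers rise in the order molecule C, molecule B, molecule A. The second minimum of molecule B sits 1.1 kcal/mol above the first. The potential stands in for ωB97M-V in def2-TZVPD. The end minus the start of molecule C comes to 0.2 kcal/mol, and the two count as level. A single way over the top was computed in each molecule, and others may exist. The drawing makes C14 and C18 of molecule C equivalent: the two ends differ only in how the rest is folded. These are different molecules, so a gap in barrier need not come from the axis alone.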